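How close can someone come to the barrier and the transition state of this step from the bare structures alone?

Let us begin with what the forecaster could see, and what not. It could see the two structures, the bonds that change, the level, the medium and what was asked. Every number of the calculation stayed hidden from it.

As drawn, from left to right, this step is a [2+2] cycloaddition of a ketene with a carbonyl compound to a beta-lactone.

Partner A is `O=[C:8]=[CH:2]Cl`, which bears C2 and C8, and partner B is `[O:7]=[CH:3]c1cccc(C(F)(F)F)c1`, which bears C3 and O7.

Look at the drawings with me. In partner A, C8 is the central carbon, doubly bonded to C2 and to its own oxygen, and C2 carries the chlorine. In partner B, C3 is the aldehyde carbon, doubly bonded to O7, and it is attached to a benzene ring that bears a trifluoromethyl group in the meta position. Two bonds form, C2-C3 and C8-O7. C2-C8 drops to a single bond, and C3-O7 drops to a single bond. The product is drawn as a four-membered ring.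

Now follow the forecaster's reasoning. The forecaster reasoned that the chlorine on C2 would pull electron density away from C8, which should make C8 strongly electrophilic. The forecaster expected the oxygen lone pair of O7 to reach C8 first, with C2-C3 closing only as the ring finished. The forecaster argued that the trifluoromethyl group would make O7 a poorer nucleophile toward C8 and would push the barrier up. The forecaster reasoned that the partners would have to pay for two lost pi systems and a four-membered ring without any catalyst, and it guessed a barrier to match. The forecaster expected C8-O7 to be fairly well developed at the transition state, and it expected C2-C3 to stay long. The forecaster pictured one bond advanced and the other hardly begun, and it concluded that the transition state should be central.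

Now we can go through the calculation, item by item. The level is B3LYP-D3(BJ)/def2-TZVP//B3LYP-D3(BJ)/def2-SVP in the gas phase and the energies are given in electronic energy, unless something else is named; a barrier is counted from the complex of the two partners.

Take the barrier. In the calculation, on the geometries optimised at B3LYP-D3(BJ)/def2-SVP, the saddle point's and those of the minima on both sides, the barrier in electronic energy above the complex of the two partners in the gas phase comes to 17.1 kcal/mol at B3LYP-D3(BJ)/def2-SVP, 18.1 kcal/mol at B3LYP/6-31G(d), 14.4 kcal/mol at PBE0-D3(BJ)/def2-TZVP, 21.2 kcal/mol at ωB97X-D/def2-TZVP and 17.5 kcal/mol at B3LYP-D3(BJ)/def2-TZVP. The blind forecast of 33.0 kcal/mol for the barrier in electronic energy above the complex of the two partners at B3LYP-D3(BJ)/def2-TZVP//B3LYP-D3(BJ)/def2-SVP in the gas phase lies 15.5 kcal/mol over the calculated value. The reaction itself comes with a -22.4 kcal/mol reaction energy in electronic energy between the minima at the two ends of the path at B3LYP-D3(BJ)/def2-TZVP//B3LYP-D3(BJ)/def2-SVP in the gas phase.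

Let us turn to the geometry of the saddle point. It carries a single imaginary frequency of 237i cm-1, and the path runs in one stage. The optimised structure has a C2-C3 distance of 2.58 Å at the transition state. The forecast of 2.40 Å for C2-C3 is 0.18 Å shorter than the calculated value. For scale, the path ends with a C2-C3 distance of 1.55 Å at the product end of the path.

The ring's other new bond comes with a C8-O7 distance of 1.64 Å at the transition state. The forecast of 1.80 Å for C8-O7 is 0.16 Å longer than the calculated value. The same path ends with a C8-O7 distance of 1.37 Å at the product end of the path.

Lengths are one measure, and the electrons give another. By bond order is meant the Wiberg bond order in the IAO basis, by charge the IAO charge, at B3LYP-D3(BJ)/def2-SVP. The two forming bonds carry a C2-C3 bond order of 0.20 at the transition state and a C8-O7 bond order of 0.56. The two drawn double bonds carry a C2-C8 bond order of 1.37 and a C3-O7 bond order of 1.40.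

Next, consider the charge between the molecules. Across the pair, partner B has given up 0.12 e of charge at the transition state, and partner A has taken up 0.12 e of charge at the transition state. Among the frontier orbitals, the gap from the HOMO of partner A to the LUMO of partner B at B3LYP-D3(BJ)/def2-SVP, 4.2 eV, is smaller than the gap from the HOMO of partner B to the LUMO of partner A at B3LYP-D3(BJ)/def2-SVP, 5.3 eV.

Last comes the overall look of the transition state. C2-C3 has made 21% of its change in bond order at the transition state, and C8-O7 has made 52% of its change in bond order. On average the two forming bonds stand at 37% of their change in bond order. The motion across the saddle point tells its own part: C2-C3 makes up 15% of the stretching of the two forming bonds in the imaginary mode, and C8-O7 makes up 85% of the stretching of the two forming bonds in the imaginary mode. The calculation assigns this structure a synchronicity of 0.57 at the transition state. The blind forecast that the transition state would be central does not hold: the transition state is early. On the same geometries the more reliable ωB97M-V/def2-TZVP gives this step a barrier of 21.6 kcal/mol and a reaction energy of -29.5 kcal/mol.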